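`COC(=O)[C:1]1=[C:3](C(=O)N(C)C)[C@@H:4]2O[C@H:7]1[CH:5]=[CH:8]2`

The bonds that have to change are C4-C3, C7-C1, C1-C3, C4-C8, C5-C7 and C8-C5, all labelled in the reaction `COC(=O)[C:1]1=[C:3](C(=O)N(C)C)[C@@H:4]2O[C@H:7]1[CH:5]=[CH:8]2>>COC(=O)[C:1]#[C:3]C(=O)N(C)C.o1[cH:4][cH:8][cH:5][cH:7]1`. As drawn, from left to right, this step is a retro-Diels-Alder loss of an alkyne from a 7-oxanorbornadiene to a furan. Two bonds break, C4-C3 and C7-C1, and the drawn reaction has no new bond between separate atoms; the other four bonds stay in place and change their drawn order. The reactant `COC(=O)[C:1]1=[C:3](C(=O)N(C)C)[C@H:4]2[CH:8]=[CH:5][C@@H:7]1O2` is a bicycle. A six-membered carbon ring runs through C1, C3, C4, C8, C5 and C7, and one oxygen atom links C4 to C7, closing two five-membered rings: one holds C1 and C3, the other holds C5 and C8. C4 and C7 are the bridgehead carbons. Each carries one hydrogen, and each stays bonded to the oxygen in the product. The reactant has two carbon-carbon double bonds. One joins C1 and C3, the two carbons that bear the substituents: C1 carries a methyl ester group and C3 a dimethylamide group, each attached through its carbonyl carbon. The other double bond joins C5 and C8, and each of these two carbons carries one hydrogen. The breaking bond C4-C3 therefore ends at the amide-bearing carbon, and the breaking bond C7-C1 ends at the ester-bearing carbon. With both broken, C1 and C3 are bonded to each other and to their carbonyl carbons alone, and C1-C3 rises to a triple bond. This gives the alkyne `COC(=O)[C:1]#[C:3]C(=O)N(C)C`, with the methyl ester group at one end and the dimethylamide group at the other. The remaining five atoms stay as one ring. C4-C8 rises to a double bond, C5-C7 rises to a double bond, and C8-C5 drops to a single bond. The ring of oxygen, C4, C8, C5 and C7 is the furan `[cH:5]1[cH:8][cH:4]o[cH:7]1`, which has one hydrogen on each of its four carbons. C4 and C7, the two stereocentres of the reactant, are ring carbons of the furan with three neighbours each. One molecule thus becomes two, and both carbonyl substituents leave with the alkyne. Counted from the minimum at the reactant end of the path, the energies are electronic, at B3LYP-D3(BJ)/def2-SVP in the gas phase; how far a bond has come is measured by the share made of its change in Wiberg bond order from end to end of the path. The step has a barrier of 34.1 kcal/mol and a reaction energy of +14.3 kcal/mol. The saddle point has C4-C3 at 1.93 Å (bond order 0.49) and C7-C1 at 2.46 Å (bond order 0.24). There the two breaking bonds have come 62% of their way on the mean; in its class, 90 steps computed alike, the median is 60% and eight of ten lie between 59% and 62%: this step lies at the upper edge of that span, within a point of its end. Of these steps the half with a reaction energy of +11.2 kcal/mol or under has its saddle points at a median of 60%, the other half at 61%: within a point of each other: in this class the two halves do not part; this step is of the more uphill half. Three classes, computed alike and ordered by their median reaction energies, each with that median and, behind it, the median of how far the bonds have come at its saddle points: 46 steps of the kind a 1,3-dipolar cycloaddition of a nitrile ylide to an alkyne: -91.5 kcal/mol, 16%; 195 steps of the kind a rearrangement of an isocyanide to a nitrile: -19.3 kcal/mol, 61%; this step's own class, 90 steps: +11.2 kcal/mol, 60%. Eight of ten or more of the steps of this step's class keep within 2 points of its median; allow for as much on a next step of the class.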